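Given `C[N+:3]([B-:8](F)(F)[CH2:2][CH:1]=[CH2:4])=[CH2:6]>>C[N:3]([B:8](F)F)[CH2:6][CH2:4][CH:1]=[CH2:2]`, which bonds change between which atoms, and how large is the barrier of this step? C4-C6 has to form and C2-B8 has to break. As drawn, from left to right, this step is a transfer of the allyl group from boron to the imine carbon within the adduct of an allylborane with an imine, over a ring of six, giving an aminoborane. The reactant is the adduct, with a formal positive charge on N3 and a formal negative charge on B8, the two atoms bonded to each other. N3 also bears a methyl group and is double-bonded to C6, a methylene end. B8 also bears two fluorines and C2 of the allyl group, whose C1 is double-bonded to the methylene end C4. In the product, C1-C2 rises to a double bond. C4-C1 drops to a single bond, and N3-C6 drops to a single bond. The product carries no formal charges. At the saddle point, C1, C2, B8, N3, C6 and C4 make up a ring of six atoms, in a chair. Every structure stays as optimised in the gas phase; a solvent model changes the energy alone; the zero of every barrier is the reactant at its lowest located minimum; every barrier here is an electronic energy at B3LYP-D3(BJ)/def2-SVP. From the gas phase to a conductor-like polarizable continuum model of acetonitrile this step's barrier goes from 5.5 kcal/mol to 7.5 kcal/mol, a shift of +2.0 kcal/mol with the change of medium. Looking at all 81 counted steps of this class, a median shift of +2.1 kcal/mol is found, and a span of +0.9 kcal/mol to +3.2 kcal/mol for eight of ten; this step, itself counted, lies within that span. When a further step of the class is taken up, its barrier in the gas phase plus 2.1 kcal/mol stands for the one in the conductor-like model of acetonitrile, plus or minus 1.2 kcal/mol (so far does the span reach from its median); the margin tells how well the one medium's barrier can stand in for the other's, nothing on the continuum model's accuracy; with 1.2 kcal/mol of margin on 2.1 kcal/mol, eight cases of ten share the sign of the shift, while its size runs from +0.9 kcal/mol to +3.2 kcal/mol. On the present step 5.5 kcal/mol plus 2.1 kcal/mol comes out at 7.6 kcal/mol; the barrier computed in the conductor-like model of acetonitrile is 7.5 kcal/mol, and that leaves 0.1 kcal/mol, inside the margin; the barrier in the gas phase, left as it is, lies 2.0 kcal/mol from the value computed in the conductor-like model of acetonitrile.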